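Here is my molecule: `O=C([O:7]c1cc(cc2[c:3]1[c:5]([c:4](o2)[NH2:6])-[c:9]1[c:2](ccc[cH:1]1)[Cl:8])-c1ccc(cc1)OC)C`. I start at the methoxy group. I walk through its benzene ring and reach the fused system, a benzene ring joined to a five-membered ring that holds an oxygen. The acetoxy oxygen O7 sits on the carbon beside C3. I cross to the furan part. C4 carries an amino group. C5 carries a chlorophenyl ring through C9. That bond, C5-C9, is my moving part. What happens here is a biaryl-type turn through the plane. Of the four atoms beside the axis, C3 belongs to a fused ring, C4 bears an amino group, C2 bears a chlorine and C1 bears a hydrogen. Both geometries and energies are those of OrbMol v2, a neural network potential.

The forecaster saw a ring pinned on both sides, with the amino group on one flank and the acetoxy oxygen leaning in from the other, and treated it as a biaryl with only the hydrogen side free. The five-membered ring splayed its outer bonds apart, and that geometry was taken to pull the flanking groups away and bring the barrier below that of the comparable biphenyl. In the flat passage the chlorine had to squeeze past the amino nitrogen while the ring hydrogen pressed against the acetoxy oxygen. The forecaster reckoned that the amino group could pyramidalise and the acetoxy group could rotate out of plane, leaving the oxygen contact mild, while widening angles and gentle buckling eased the chlorine. A weak attraction between an amino hydrogen and the chlorine was allowed to help a little, but the barrier stayed mainly steric in that reading. The forecast settled on a moderate barrier and a starting form far from coplanar yet short of perpendicular, held there by a little conjugation and the amino contact.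

Now I read the calculation. At the transition state C3 faces C1 and C4 faces C2. The twist about C5-C9 reads 6° at the saddle, against about 60° in the form it leaves and about 70° in the form it reaches. The guess for the twist at the start, 68°, lay about 8° too wide. The torsion C3-C5-C9-C2 measures 170° at the saddle point. I turn to the contacts. Where C3 passes C1, the nearest approach is O7···H1 at 1.95 Å. At the transition state, where C4 meets C2, H6···Cl8 is down to 2.31 Å. Then I check the framework. C5-C9 goes from 1.47 Å in the form it leaves to 1.48 Å in the transition state and to 1.47 Å in the form it reaches. In the form it leaves the angle C4-C5-C9 is 128°, at the saddle point 130°, in the form it reaches 126°. The potential was fitted to ωB97M-V in def2-TZVPD. Now I turn to the cost. The scale is gas-phase electronic energy, from the starting form. I get a barrier of 20.7 kcal/mol. The path was traced from a single starting conformer. The guess of 16.0 kcal/mol for the barrier was 4.7 kcal/mol too low. End minus start comes to 0.5 kcal/mol, and the two count as level. Only this passage was computed, not the one that brings C3 past C2.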